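`C[B:3](C)[CH2:9][C:7](c1ccc(C(F)(F)F)cc1)=[O:5]`

A: Boron B3 carries two methyl groups and is bonded to the methylene carbon C9. C9 is joined to the carbonyl carbon C7, and C7 bears O5 and a phenyl ring with a trifluoromethyl group in the para position. The step as drawn is `C[B:3](C)[CH2:9][C:7](c1ccc(C(F)(F)F)cc1)=[O:5]>>C[B:3](C)[O:5][C:7](c1ccc(C(F)(F)F)cc1)=[CH2:9]`.

B: And which bonds does the drawing change?

A: B3-O5 forms and B3-C9 breaks. C7-O5 drops to a single bond, and C9-C7 rises to a double bond. B3 keeps its two methyl groups, and C7 keeps its aryl ring.

B: As drawn, from left to right, this step is a 1,3-shift of boron from carbon to oxygen in an alpha-boryl ketone.

A: Agreed.

B: What did the forecaster make of it, working from the structures alone?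

A: The forecaster reasoned that all the changes would happen among B3, C9, C7 and O5, so it expected one transition state and no intermediate. The forecaster pictured B3 as a strong Lewis acid with an empty p orbital. It reasoned that the lone pair of O5 would reach toward B3 easily.

B: What about the two boron bonds?

A: The forecaster expected O5 to coordinate to B3 first. It judged B3-C9 the harder bond to break, so it expected that bond to stretch and release only then.

B: And the top of the climb?

A: The forecaster reasoned that the strong new bond to oxygen would make the step downhill. The forecaster argued that a downhill step through a compact cyclic transition state would sit roughly midway. The forecaster also guessed a figure for the barrier.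

B: Let us turn to the calculation.

A: Energies are given in electronic energy at B3LYP-D3(BJ)/def2-SVP in the gas phase, unless something else is named, and a barrier is counted from the minimum at the reactant end of the path. By bond order is meant the Wiberg bond order in the IAO basis, by charge the IAO charge.

B: Where does the transition state lie?

A: The transition state lies at 43% of the stretch of the path in which the bonds change.

B: And B3-O5 and B3-C9 at that point?

A: 43% into the stretch of the path in which the bonds change, the electronic energy at B3LYP-D3(BJ)/def2-SVP in the gas phase stands at 8.4 kcal/mol above the minimum at the reactant end of the path; B3-O5 is 1.57 Å long (bond order 0.71), B3-C9 is 1.89 Å long (0.55).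

B: How far have the bond changes come there?

A: The blind forecast that the transition state would be central holds: judged by how far the bond changes have come at the transition state, 51% on average (under 40% early, over 60% late), the transition state is central; the per cent of the stretch says where it lies on the way, which is another measure.

B: Do B3-O5 and B3-C9 change together or one after the other?

A: B3-O5 reaches half of its change at 38% of the stretch of the path in which the bonds change, and B3-C9 reaches half of its change at 45% of that stretch.

B: And the sequence of the two?

A: The blind forecast that B3-O5 would change before B3-C9 along the path has the numbers leaning in its favour: they put B3-O5 ahead, though not by enough on every measure for a firm call.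

B: Does the path hold an intermediate?

A: The forecast that the path would run in one stage holds: the path runs in one stage.

B: How high is the barrier?

A: The calculation gives a barrier of 7.3 kcal/mol in electronic energy above the minimum at the reactant end of the path at ωB97M-V/def2-TZVP//B3LYP-D3(BJ)/def2-SVP in the gas phase. Beside it stands a barrier of 8.4 kcal/mol in electronic energy above the minimum at the reactant end of the path at B3LYP-D3(BJ)/def2-SVP in the gas phase. The blind forecast of 14.0 kcal/mol for the barrier in electronic energy above the minimum at the reactant end of the path at B3LYP-D3(BJ)/def2-SVP in the gas phase was 5.6 kcal/mol too high.

B: And B3-O5 and B3-C9 towards the close of the stretch?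

A: 99% into the stretch of the path in which the bonds change, the electronic energy at B3LYP-D3(BJ)/def2-SVP in the gas phase stands at 11.3 kcal/mol below the minimum at the reactant end of the path; B3-O5 is 1.40 Å long (bond order 1.08), B3-C9 is 2.84 Å long (0.03). At 99% of that stretch the path is not yet at its end: the energy there lies 7.4 kcal/mol above the minimum at the product end of the path. The step has a reaction energy of -18.7 kcal/mol in electronic energy between the minima at the two ends of the path at B3LYP-D3(BJ)/def2-SVP in the gas phase.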